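We start at the board with the dipole `COC(=O)[N-:5]/[N+:4](C)=[N:7]/C` and the alkene `C/[CH:2]=[CH:3]\C`. Reading along the chain, N5 carries the negative charge and a methoxycarbonyl group, N4 in the middle carries the positive charge and a methyl group, and N7 at the other end carries a methyl group too. C2 and C3 are joined by a double bond, and each holds a methyl group. We draw the whole step as `COC(=O)[N-:5]/[N+:4](C)=[N:7]/C.C/[CH:2]=[CH:3]\C>>COC(=O)[N:5]1[N:4](C)[N:7](C)[C@H:2](C)[C@@H:3]1C`. Two bonds form, N7-C2 and N5-C3. The drawn product holds a five-membered ring.

Now we change one thing. In the other member the group on N5 is acetyl, which gives the dipole `CC(=O)[N-:5]/[N+:4](C)=[N:7]/C`. The carbonyl carbon stays bonded to N5, and what differs is the atom on that carbon: a methoxy oxygen in one member, a methyl carbon in the other. N5 gains a bond in this step, and the varied group sits directly on it.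

From the structures one would expect N5 to be the nucleophilic end of the dipole, with its lone pair partly delocalized into the carbonyl. Charge should flow from the dipole toward the alkene, and N5 should lose some of its anionic character as it bonds to C3. The forecaster reasoned that a group stabilizing the negative charge on N5 in the reactant would raise the barrier. The forecaster argued that an acetyl group would withdraw more strongly than a methoxycarbonyl group, and that the alkoxy oxygen of the ester would blunt the pull of its carbonyl. The forecaster concluded that the acetyl dipole would be the less nucleophilic one, and that the ester-bearing dipole would reach the alkene more readily. The forecaster expected the methoxycarbonyl member to have the lower barrier, and it guessed a size for the gap.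

Energies are given in electronic energy at ωB97M-V/def2-TZVP//B3LYP-D3(BJ)/def2-SVP in the gas phase, unless something else is named, and a barrier is counted from the separated molecules. The members are compared by their endo transition states, and the exo ones are left out. On the two barriers, the blind forecast that the methoxycarbonyl member would have the lower barrier holds: the barrier in electronic energy above the separated molecules at ωB97M-V/def2-TZVP//B3LYP-D3(BJ)/def2-SVP in the gas phase for the acetyl member, 14.6 kcal/mol, is higher than that for the methoxycarbonyl member, 13.1 kcal/mol. The blind forecast of 1.3 kcal/mol for the gap by which the methoxycarbonyl member would lie below the other, both barriers taken in electronic energy above the separated molecules at ωB97M-V/def2-TZVP//B3LYP-D3(BJ)/def2-SVP in the gas phase, came out 0.2 kcal/mol too small, which counts as a hit. In the calculation, the barrier in electronic energy above the separated molecules at ωB97M-V/def2-TZVP//B3LYP-D3(BJ)/def2-SVP in the gas phase of the methoxycarbonyl member lies 1.5 kcal/mol below that of the acetyl member.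

We turn to the transition states, taking the bonds one at a time. As a word on terms, by bond order is meant the Wiberg bond order in the IAO basis, at B3LYP-D3(BJ)/def2-SVP. The group stands on N5. The bond to ask about next is N5-C3. The two members are about the same in the N5-C3 distance, the share of its change in bond order that N7-C2 has made and the share of its change in bond order that N5-C3 has made, all at the transition state. N7 stands at the other end of the dipole. N7-C2 at the transition state of the methoxycarbonyl member, 2.19 Å, is longer than that bond at the transition state of the acetyl member, 2.12 Å. Within the acetyl member, N5-C3 at the transition state of the acetyl member, 2.16 Å, is longer than N7-C2, 2.12 Å, and at the transition state of the acetyl member, N7-C2 and N5-C3 are about equally far along. Within the methoxycarbonyl member, N5-C3 at the transition state of the methoxycarbonyl member, 2.15 Å, is shorter than N7-C2, 2.19 Å, and N7-C2 and N5-C3 are about equally far along at the transition state of the methoxycarbonyl member. Along the path, the transition state is early in both members. At the product end, the reaction energy in electronic energy between the separate, relaxed molecules of the two sides at ωB97M-V/def2-TZVP//B3LYP-D3(BJ)/def2-SVP in the gas phase for the methoxycarbonyl member, -43.3 kcal/mol, is higher than that for the acetyl member, -50.5 kcal/mol. A second pair of barriers belongs on the board: the barrier in electronic energy above the separated molecules at B3LYP-D3(BJ)/def2-SVP in the gas phase for the acetyl member, 8.2 kcal/mol, is higher than that for the methoxycarbonyl member, 6.3 kcal/mol.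

Does the N7-C2 distance at the transition state go along with the barrier here?

In this pair the lower barrier in electronic energy above the separated molecules at ωB97M-V/def2-TZVP//B3LYP-D3(BJ)/def2-SVP in the gas phase goes with the longer N7-C2 distance at the transition state.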